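In `CC(=O)[C@H:3]1[CH:6]=[CH:9][CH2:1][C:7](=O)[O:8]1` the acetyl group sits on C3, the ring carbon next to the ring oxygen O8, and C3 is also joined to the alkene carbon C6. On the other side of the ring, the methylene carbon C1 stands between the second alkene carbon C9 and the lactone carbonyl carbon C7. The ring is six-membered: C3, C6, C9, C1, C7 and O8.

Two ring bonds must break, C1-C7 and C3-O8. That frees C7 and O8 as `O=[C:7]=[O:8]`, in which O8-C7 gains double-bond character. In the carbon chain left behind, C1-C9 rises to a double bond, C6-C3 rises to a double bond and C9-C6 drops to a single bond. The product is `[CH2:1]=[CH:9]/[CH:6]=[CH:3]/C(C)=O`, with the acetyl group still on C3.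

A chemist holding this lactone has three plain questions. How high is the barrier to losing carbon dioxide? Does the change give back energy or cost it? And how far do those figures differ from level to level?

The saddle point, which has the acetyl carbonyl group s-cis to the forming C6-C3 double bond, and the minima on both sides were optimised at B3LYP-D3(BJ)/def2-SVP. The other two levels are single points on those geometries. Barriers are counted from the reactant at its lowest located minimum; unless something else is named they are given in electronic energy, in the gas phase, at B3LYP-D3(BJ)/def2-SVP.

For the loss of carbon dioxide, the calculation gives a 37.6 kcal/mol barrier in electronic energy above the reactant at its lowest located minimum at B3LYP-D3(BJ)/def2-SVP in the gas phase. The change from lactone to diene and carbon dioxide comes with a reaction energy of -2.4 kcal/mol in electronic energy between the separate, relaxed molecules of the two sides at B3LYP-D3(BJ)/def2-SVP in the gas phase.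

Next comes PBE0-D3(BJ)/def2-TZVP. The climb here comes out as a 41.4 kcal/mol barrier in electronic energy above the reactant at its lowest located minimum at PBE0-D3(BJ)/def2-TZVP//B3LYP-D3(BJ)/def2-SVP in the gas phase. For the overall change, the computed result is a reaction energy of 0.3 kcal/mol in electronic energy between the separate, relaxed molecules of the two sides at PBE0-D3(BJ)/def2-TZVP//B3LYP-D3(BJ)/def2-SVP in the gas phase. Set against B3LYP-D3(BJ)/def2-SVP, PBE0-D3(BJ)/def2-TZVP//B3LYP-D3(BJ)/def2-SVP raises the barrier, counted from the reactant at its lowest located minimum, by 3.8 kcal/mol, both in electronic energy in the gas phase.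

One level remains. Its climb comes out as a 43.6 kcal/mol barrier in electronic energy above the reactant at its lowest located minimum at ωB97X-D/def2-TZVP//B3LYP-D3(BJ)/def2-SVP in the gas phase. The overall change carries a reaction energy of -3.8 kcal/mol in electronic energy between the separate, relaxed molecules of the two sides at ωB97X-D/def2-TZVP//B3LYP-D3(BJ)/def2-SVP in the gas phase. Set against B3LYP-D3(BJ)/def2-SVP, ωB97X-D/def2-TZVP//B3LYP-D3(BJ)/def2-SVP raises the barrier, counted from the reactant at its lowest located minimum, by 5.9 kcal/mol, both in electronic energy in the gas phase.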